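`CC(=O)[C:9]#[N+:2][O-:1].CS/[CH:5]=[CH:4]/C`

The ring of atoms in which the bonds change has, at the saddle point, five members: C9, N2, O1, C4 and C5. The reaction as drawn is `CC(=O)[C:9]#[N+:2][O-:1].CS/[CH:5]=[CH:4]/C>>CS[C@H:5]1[C:9](C(C)=O)=[N:2][O:1][C@@H:4]1C`. The step drawn here, read from left to right, is a 1,3-dipolar cycloaddition of a nitrile oxide to an alkene.

The nitrile oxide is `CC(=O)[C:9]#[N+:2][O-:1]`. Its three reacting atoms form the chain C9, N2, O1. C9 is triple-bonded to N2, N2 bears a formal positive charge, and O1, singly bonded to N2, bears a formal negative charge. The remaining bond at C9 goes to the carbonyl carbon of an acetyl group, so a ketone carbonyl stands directly next to a reacting atom. The alkene is `CS/[CH:5]=[CH:4]/C`. Its double bond joins C5 and C4, each of which carries one hydrogen. C5 bears a methylthio group, attached through the sulfur atom, and C4 bears a methyl group; these two substituents are drawn trans across the double bond.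

Two bonds form between the partners. The new bond C9-C5 joins the carbon bearing the acetyl group to the carbon bearing sulfur. The new bond O1-C4 joins the oxygen of the nitrile oxide to the carbon bearing the methyl group. In the same step, C9-N2 drops from a triple to a double bond and C5-C4 drops to a single bond. N2-O1 is drawn as a single bond on both sides of the arrow. The product is `CS[C@H:5]1[C:9](C(C)=O)=[N:2][O:1][C@@H:4]1C`, and the formal charges on N2 and O1 are gone from its drawing. Its ring runs from O1 through N2, C9, C5 and C4 back to O1. Read around that ring, the substituents are the acetyl group on C9, the methylthio group on C5 and the methyl group on C4, while N2 and O1 carry none. The drawing shows C5 and C4 as stereocentres, each still bearing its hydrogen. Every atom of both reactants stands in the product.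

Counted from the complex of the two partners, the energies are electronic, at B3LYP-D3(BJ)/def2-SVP in the gas phase; how far a bond has come is measured by the share made of its change in Wiberg bond order from end to end of the path. This step's barrier is 17.2 kcal/mol and its reaction energy -35.0 kcal/mol. The saddle point has C9-C5 at 2.20 Å (bond order 0.31) and O1-C4 at 2.34 Å (bond order 0.21). The 1,461 steps of its class, computed alike, have a median of 26% for how far the two forming bonds have come at the saddle point, and eight of ten lie between 21% and 31%; here it is 27% on the mean: this step lies inside that span. These steps split at their median reaction energy, -34.6 kcal/mol: the more downhill half has its saddle points at a median of 24%, the other half at 29%: in this class the bonds have come less far at the saddle points of the more downhill steps; this step is of the more downhill half. Three classes computed alike, in the order of their median reaction energies, each with that median and with the median of how far the bonds have come at its saddle points: this step's own class, 1,461 steps: -34.6 kcal/mol, 26%; 162 steps of the kind a [3,3]-sigmatropic rearrangement of an allylic cyanate or thiocyanate to an isocyanate or isothiocyanate: -29.8 kcal/mol, 38%; 128 steps of the kind a loss of dihydrogen from a five-membered ring (a 1,4-elimination across the ring): +10.1 kcal/mol, 47%. Eight of ten or more of the steps of this step's class keep within 5 points of its median; allow for as much on a next step of the class; less far the more downhill that next step is. For steps of this kind the more reliable ωB97M-V/def2-TZVP puts the reaction energy about 10 kcal/mol lower than B3LYP-D3(BJ)/def2-SVP does, which would make it about -45 kcal/mol for this step. At ωB97M-V/def2-TZVP the median reaction energy for this step's class would be about -45 kcal/mol in place of -34.6 kcal/mol.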